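Which bonds form and break in the step below? `[Rh+2:4]<-1<-2<-3<-4(<-[n:6]5c(c6ccccc6nc5C(Cl)(Cl)Cl)-c5occ[cH:3]5)([O:2]C(C)=[O:5])<-[cH]5[cH]1[cH-]4[cH]3[cH]52>>[Rh+2:4]<-1<-2<-3<-4<-5([c:3]6c(occ6)-c6c7c(nc([n:6]56)C(Cl)(Cl)Cl)cccc7)(<-[cH]5[cH]1[cH-]2[cH]3[cH]45)<-[O:2]=C(C)[OH:5]` In the drawing Rh4-C3 and H3-O5 form while C3-H3 breaks. The step is a carbon-hydrogen cleavage at rhodium in which a bound carboxylate takes the hydrogen. Arrows mark atoms through which ligands lend electrons to the metal, and arrows from neighbouring carbons stand together for one side-on hold. The neural network potential OrbMol v2 gave both geometries and energies.

What sits on the metal? In the starting complex Rh4 carries cyclopentadienyl and acetate. The acetate is attached through O2. N6 also lends electrons to Rh4, and it belongs to a benzene-fused ring with two nitrogens. That ring bears a trichloromethyl group on one carbon beside N6 and a furan on the other. C3 is the furan carbon next to that junction, and it carries H3. At the start C3 touches Rh4, a contact that is not drawn. The complex is a singly charged cation, computed without a counterion. The start is the form with one carboxylate arm free, and the cost of reaching it from the chelate is left out. In the end form, a five-membered ring has closed through Rh4, N6 and C3, and acetic acid stays on Rh4 through O2, with the former H3 on O5.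

The forecaster saw the structures, the kind of step and a remark on the starting form, and no number. It reasoned that the start already lay well along the path, with O5 free to swing toward H3 and the costly work of opening the chelate and bringing the ring carbon to the metal mostly paid for, so that little barrier remained. It judged the cationic rhodium under an unsubstituted cyclopentadienyl ring quite electrophilic and able to polarise C3-H3, while in its view the electron-rich furan, with its ring oxygen mistakenly taken as adjacent to C3 (the junction carbon lies between them), stabilised the developing carbanion-like carbon; together these pointed to an early-to-middling, concerted proton transfer with strong metal-carbon bonding already present. It thought the five-membered metallacycle comfortable and charged only a little strain to the trichloromethyl group beside N6, which crowded the metal and twisted the chelate slightly. For the end, it weighed a strong rhodium-carbon bond replacing the weak contact at C3 against the loss of the charge-localised carboxylate, with neutral acetic acid staying on through its carbonyl oxygen and its new O5-H3 group probably hydrogen-bonded nearby, and it settled on a mildly downhill step. At the saddle point it pictured Rh4-C3 nearly formed and C3-H3 moderately stretched.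

What did the calculation give? OrbMol v2 aims to copy ωB97M-V/def2-TZVPD; a small network taught at that level on like steps corrected its electronic energies. Zero-point energy is not part of the electronic energies, and a hydrogen moves in this step. Barriers start from the starting minimum, as gas-phase electronic energy. The path crosses a barrier of 14.3 kcal/mol. The path was traced from one initial conformer. The guess for the barrier, 8.0 kcal/mol, ended up 6.3 kcal/mol too low. The step ends 5.5 kcal/mol below its start. The forecast of -4.0 kcal/mol for the end minus the start was 1.5 kcal/mol too high.

The geometry comes next. Rh4-C3 is 2.51 Å in the reactant form, 2.19 Å at the saddle and 2.00 Å in the product form. For Rh4-C3 at the saddle the forecast stood at 2.17 Å, 0.02 Å too short. Of the bonds that stay, Rh4-O2 runs from 2.03 Å through 2.06 Å at the transition state to 2.12 Å, and Rh4-N6 is 2.17 Å in the reactant form, 2.23 Å in the transition state and 2.23 Å in the product form. In the new ring, the angle N6-Rh4-C3 is 78° in the transition state and 78° in the product form. The angle O2-Rh4-C3 is 94° in the transition structure.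

How does H3 cross from C3 to O5? At the saddle point H3-O5 is 1.30 Å, in the product form 0.98 Å. The angle C3-H3-O5 is 178° in the transition structure. In the reactant form C3-H3 is 1.08 Å, at the saddle point 1.31 Å. On C3-H3 at the saddle the forecaster gave 1.33 Å, which is 0.02 Å too long.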